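Bonds to make and break, by label, read off this drawing: `CCC[N+:4](=[CH2:1])[C-:9](C(C)=O)[C:3](C)=[O:8]>>CCC[N:4]1[CH2:1][O:8][C:3](C)=[C:9]1C(C)=O`.

The step drawn here, read from left to right, is a ring closure of an acyl azomethine ylide to a 4-oxazoline.

C1-O8 is the one new bond on the product side, and no atom pair joined on the left comes apart outright. The other changes are changes of drawn order. N4-C1 drops to a single bond. C3-O8 drops to a single bond. C9-C3 rises to a double bond.

The left-hand molecule is open-chain and has two formal charges, plus on N4 and minus on C9. N4 carries a propyl group, and C1 is a methylene end. C9 carries two acetyl groups, and O8 is the carbonyl oxygen of one of them, with C3 as its carbonyl carbon and a methyl group on C3.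

The right-hand molecule is neutral and cyclic. Its ring is five-membered, with one nitrogen, one oxygen and three carbons. O8 starts as a carbonyl oxygen and ends as a ring oxygen, bonded to C1 and C3. On the product side, the second acetyl group sits on C9, one end of the new double bond, and the methyl group sits on C3, the other end.

Both reaction energies are taken between the reactant and the product, each at its lowest located minimum, the reactant side's energy being taken off the product side's; the level is B3LYP-D3(BJ)/def2-SVP in the gas phase, for geometries and harmonic frequencies too; the class is one in which one molecule becomes another.

For this step the calculation gives a reaction energy of -10.7 kcal/mol in electronic energy and of -9.6 kcal/mol with zero-point energy: its correction is +1.1 kcal/mol.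

Zero-point energy is what vibrations hold even at absolute zero, and the correction is its change from the reactant side to the product side; the number of molecules stays the same, so no free motion is traded for vibration: the correction comes from vibrations that have grown stiffer or softer.

Leaving the class aside and counting all 17,607 computed steps in which one molecule becomes another, none larger than 26 non-hydrogen atoms, the corrections have their median at 0.0 kcal/mol; -0.9 kcal/mol to +1.9 kcal/mol holds four in five; for a step whose class is not counted, that gives the rule by the count of molecules: the electronic reaction energy as it stands, margin 1.9 kcal/mol.

Counting this class alone, 55 steps give a median correction of +1.1 kcal/mol, four in five between +0.9 kcal/mol and +1.3 kcal/mol; the step told here stands inside that range.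

The reaction energy with zero-point energy of a further step of this class is estimated as its electronic reaction energy plus 1.1 kcal/mol, the margin being 0.2 kcal/mol, and at least four in five of the counted corrections lie that near the median; a margin here is on the correction alone, not on the reaction energy's own accuracy.

On this step the rule by the count of molecules adds nothing: -10.7 kcal/mol against -9.6 kcal/mol computed, 1.1 kcal/mol apart, inside the count's margin of 1.9 kcal/mol.

The class's rule on this step: -10.7 kcal/mol plus 1.1 kcal/mol gives -9.6 kcal/mol, which is the computed value to the tenth; of the two the class's rule lands nearer.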